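`Fc1cc(F)cc([C:2]([CH:9]=[C:6]=[O:10])=[O:4])c1.C[C:3]#[C:8]C`

Two bonds have to be made, O4-C3 and C6-C8, while C2-C9, O4-C2, C9-C6 and C3-C8 have to change their order, in the reaction `Fc1cc(F)cc([C:2]([CH:9]=[C:6]=[O:10])=[O:4])c1.C[C:3]#[C:8]C>>C[c:3]1[o:4][c:2](-c2cc(F)cc(F)c2)[cH:9][c:6](=[O:10])[c:8]1C`. As drawn, from left to right, this step is a [4+2] cycloaddition of an alpha-oxoketene with an alkyne to a 4H-pyran-4-one. The alpha-oxoketene `[O:10]=[C:6]=[CH:9][C:2](=[O:4])c1cc(F)cc(F)c1` is built on a chain of three carbons. C2 is a ketone carbon: it holds O4 by a double bond and carries a phenyl ring with a fluorine atom at each of the two meta positions. C9 lies between C2 and C6 and bears one hydrogen; it is joined to C2 by a single bond and to C6 by a double bond. C6 is the ketene carbon, doubly bonded to both C9 and O10, and it carries no substituent. The alkyne `C[C:3]#[C:8]C` has a triple bond between C3 and C8, and each of these two carbons bears one methyl group. The chain O4, C2, C9, C6 is the four-atom unit of the cycloaddition, with O4 and C6 as its two ends, and C3 and C8 are the two atoms that join them. O4 bonds to C3, and C6 bonds to C8. Within the unit, O4-C2 drops to a single bond, C2-C9 rises to a double bond and C9-C6 drops to a single bond. C3-C8 is a triple bond in the alkyne and a double bond in the new structure. The product `C[c:3]1[o:4][c:2](-c2cc(F)cc(F)c2)[cH:9][c:6](=[O:10])[c:8]1C` holds a new six-membered ring with one oxygen atom in it. O4 now links C2 and C3, and C6, still bearing O10, is now the ring ketone carbon, bonded to C8. Electronic energies in the gas phase, barriers from the separated molecules; both levels on geometries from B3LYP-D3(BJ)/def2-SVP. Between B3LYP-D3(BJ)/def2-SVP and B3LYP-D3(BJ)/def2-TZVP this step's barrier moves by +3.4 kcal/mol: from 12.6 kcal/mol to 16.0 kcal/mol. Among the 47 steps of its class computed alike the median move is +3.4 kcal/mol; between +2.9 kcal/mol and +4.1 kcal/mol lie eight of ten: this step lies inside that span. For a next step of this class computed alike: add the class's median to the barrier at B3LYP-D3(BJ)/def2-SVP and allow for 0.7 kcal/mol: so near the sum came to the barrier at B3LYP-D3(BJ)/def2-TZVP in eight of ten or more of these steps. For this step the sum is 16.0 kcal/mol and the barrier at B3LYP-D3(BJ)/def2-TZVP 16.0 kcal/mol: 0.0 kcal/mol apart, within the allowance.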